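Two bonds are at issue in `O=[N+]([O-])/[CH:4]=[CH:6]/[CH2:8][Si:2](F)(F)F>>O=[N+]([O-])[C@@H:4]([CH:6]=[CH2:8])[Si:2](F)(F)F`: Si2-C4 forms and Si2-C8 breaks. The trifluorosilyl group starts on C8, the methylene end of the chain, and ends on C4, the carbon that carries the nitro group. C6-C4 drops to a single bond and C8-C6 rises to a double bond, so the double bond moves from one side of C6 to the other. The step drawn here, read from left to right, is a 1,3-silyl shift of an allylsilane.

This case raises plain questions about one saddle point. How high does it stand above the reactant? Does that height depend on the kind of energy quoted, and by how much? And where does the step end?

The discussion needs a common reference before any figure enters. What follows is electronic energy at ωB97M-V/def2-TZVP on geometries from B3LYP-D3(BJ)/def2-SVP in the gas phase, with each barrier counted from the reactant at its lowest located minimum, wherever nothing else is named. On that footing, the step meets a barrier that comes to 45.6 kcal/mol above the reactant at its lowest located minimum, in electronic energy at ωB97M-V/def2-TZVP//B3LYP-D3(BJ)/def2-SVP in the gas phase.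

The other kinds of energy can now be taken in turn, starting from this bare electronic energy. Zero-point energy comes in at this stage, and the step then faces a barrier that comes to 44.9 kcal/mol above the reactant at its lowest located minimum, in electronic energy with zero-point energy at ωB97M-V/def2-TZVP//B3LYP-D3(BJ)/def2-SVP in the gas phase. For the functional of the geometries, going from electronic energy to electronic energy with zero-point energy at B3LYP-D3(BJ)/def2-SVP in the gas phase moves the barrier, counted from the reactant at its lowest located minimum, by 0.7 kcal/mol: the two values count as about the same.

Enthalpy is the next kind to consider. Here the step shows a barrier that comes to 44.3 kcal/mol above the reactant at its lowest located minimum, in enthalpy at ωB97M-V/def2-TZVP//B3LYP-D3(BJ)/def2-SVP in the gas phase. On the geometry functional, going from electronic energy to enthalpy at B3LYP-D3(BJ)/def2-SVP in the gas phase lowers the barrier, counted from the reactant at its lowest located minimum, by 1.3 kcal/mol.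

Free energy comes next, in its harmonic form. The step now carries a barrier that comes to 47.4 kcal/mol above the reactant at its lowest located minimum, in free energy (harmonic, 1 atm) at ωB97M-V/def2-TZVP//B3LYP-D3(BJ)/def2-SVP in the gas phase. The matching comparison is a clause of its own: going from electronic energy to free energy (harmonic, 1 atm) at B3LYP-D3(BJ)/def2-SVP in the gas phase raises the barrier, counted from the reactant at its lowest located minimum, by 1.8 kcal/mol.

The treatment of low modes after Grimme gives each vibration an entropy between that of a harmonic oscillator and that of a free rotor, closer to the rotor the softer the vibration is, while zero-point energy and enthalpy stay harmonic. Under this treatment the step has a barrier that comes to 46.3 kcal/mol above the reactant at its lowest located minimum, in free energy (low modes after Grimme, 1 atm) at ωB97M-V/def2-TZVP//B3LYP-D3(BJ)/def2-SVP in the gas phase. Going from electronic energy to free energy (low modes after Grimme, 1 atm) at B3LYP-D3(BJ)/def2-SVP in the gas phase moves the barrier, counted from the reactant at its lowest located minimum, by 0.7 kcal/mol: the two values count as about the same.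

The standard state remains to be changed. The harmonic treatment then gives a barrier that comes to 47.4 kcal/mol above the reactant at its lowest located minimum, in free energy (harmonic, 1 M) at ωB97M-V/def2-TZVP//B3LYP-D3(BJ)/def2-SVP in the gas phase. The treatment after Grimme gives a barrier that comes to 46.3 kcal/mol above the reactant at its lowest located minimum, in free energy (low modes after Grimme, 1 M) at ωB97M-V/def2-TZVP//B3LYP-D3(BJ)/def2-SVP in the gas phase.

What remains is where the step leads. The functional of the geometries gives a 6.3 kcal/mol reaction energy between the minima at the two ends of the path, in electronic energy at B3LYP-D3(BJ)/def2-SVP in the gas phase. The path has a 6.2 kcal/mol reaction energy between the minima at the two ends of the path, in electronic energy at ωB97M-V/def2-TZVP//B3LYP-D3(BJ)/def2-SVP in the gas phase.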